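Take the step as drawn, `C([CH:3]=[CH2:1])Oc1c(CC2CCCCC=2)c(OC)cc(C(=O)O)[c:7]1>>COc1cc([c:7]2[C@H:3]([CH2:1])COc2c1CC1CCCCC=1)C(=O)O`, and look at what sits around the reacting atoms. What do you see at C7? It is a ring carbon drawn without a hydrogen. One of its ring neighbours carries the carboxylic acid group, and the other carries the oxygen of the allyl ether. And at C3? That carbon bears one hydrogen, is double-bonded to the terminal methylene C1, and is joined on its other side to the methylene next to the ether oxygen. The methoxy group and the methylene linked to the cyclohexene ring stand further round the arene.

In kind, the step is a five-membered ring closure by an aryl radical onto an allyl group.

Which bonds change? C3-C7 forms, and C1-C3 falls to a single bond. No bond is drawn as breaking. The new ring holds C7, its oxygen-bearing neighbour, the ether oxygen, the methylene and C3, so the ether chain becomes part of the ring. In the product, C1 is a methylene carbon with an open valence.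

Now you can ask two questions. How far apart are C3 and C7 at the saddle? The calculation shows C3-C7 measuring 2.35 Å at the transition state, beside C3-C7 of length 1.52 Å at the product end. And the alkene bond? Here you have C1-C3 measuring 1.32 Å at the reactant end of the path, C1-C3 at 1.34 Å at the transition state and C1-C3 at 1.49 Å at the product end.

Next come the energies, and here is the setting: gas-phase free energy (298 K and 1 atm, low modes after Grimme), with barriers measured from the minimum on the reactant side. OrbMol v2 (a neural network potential) produced both energies and geometries.

How high is the climb? This step has a barrier that comes to 2.4 kcal/mol. And where does the step finish? The two sides differ by a -34.6 kcal/mol reaction energy between the minima at either end. The path was traced from a single initial conformer. The potential was fitted to ωB97M-V in def2-TZVPD.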